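`CC(=O)[N-:5]/[N+:9](C)=[N:6]/C.C/[CH:8]=[CH:2]/CC#N>>CC(=O)[N:5]1[N:9](C)[N:6](C)[C@H:8](C)[C@H:2]1CC#N`

`CC(=O)[N-:5]/[N+:9](C)=[N:6]/C.C/[CH:8]=[CH:2]/C>>CC(=O)[N:5]1[N:9](C)[N:6](C)[C@H:8](C)[C@H:2]1C`

Each of the two reactions drawn here, read from left to right, is a 1,3-dipolar cycloaddition of an azimine to an alkene.

What the cyanomethyl member and the methyl member share is the azimine and the way it joins the alkene. The azimine is a chain of three nitrogens: N5 carries an acetyl group and the formal negative charge, the central N9 carries a methyl group and the formal positive charge, and N6, double-bonded to N9, carries a second methyl group. In each alkene, C8 and C2 are the doubly bonded carbons, and C8 bears a methyl group. In both members two bonds form, N6-C8 and N5-C2. No bond breaks as drawn: N6-N9 drops to a single bond, and C8-C2 drops to a single bond. The one group that is changed stands on C2, an atom that receives a new bond. The cyanomethyl member has a cyanomethyl group there, its cyano group set off from C2 by a methylene carbon, and the methyl member has a methyl group. Each product is an uncharged saturated ring of five atoms, N5, N9, N6, C8 and C2, with the acetyl group on N5 and methyl groups on N9, N6 and C8; the two products differ in the group on C2.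

The kind of energy and the level stay the same throughout: electronic energy, at B3LYP-D3(BJ)/def2-SVP; either member's barrier starts from the separated molecules; no structure is optimised anew in the solvent model: the geometries are the gas-phase ones; two barriers that lie 1.0 kcal/mol or less apart count as too close to call. Where a member can go endo or exo, its endo transition state is the one taken; the exo paths are not compared here.

The cyanomethyl member comes to a barrier of 6.7 kcal/mol in the gas phase, the methyl member to one of 7.9 kcal/mol; the cyanomethyl member's is the lower by 1.2 kcal/mol.

In a conductor-like polarizable continuum model of toluene, the cyanomethyl member has a barrier of 8.9 kcal/mol and the methyl member one of 10.0 kcal/mol; the gap is 1.1 kcal/mol, and the lower barrier is the cyanomethyl member's.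

From the gas phase to the conductor-like model of toluene the cyanomethyl member's barrier moves by +2.2 kcal/mol and the methyl member's by +2.1 kcal/mol; with its sign, as the methyl member's barrier less the cyanomethyl member's, the gap reads +1.2 kcal/mol and then +1.1 kcal/mol: a move of 0.1 kcal/mol.

Taking the counted pairs of the class together, 133 pairs of 124 reactions, by size, the median move is 2.7 kcal/mol for a barrier and 0.5 kcal/mol for a gap, and eight gaps of ten move by 1.0 kcal/mol or less; taken over the 78 pairs whose gap is called in the gas phase: the same order in the conductor-like model of toluene in 62, the other order in none, too close to call in 16; this pair is among those counted.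

With a further pair of the class in view, what the gap is in the gas phase serves as the estimate in the conductor-like model of toluene, and eight of ten stay within 1.0 kcal/mol of that; against a gap's 0.5 kcal/mol, a barrier's own median move is 2.7 kcal/mol: twice as much or more; these numbers are on the change of medium alone, not on how true the continuum model is.

Here the gap moves by 0.1 kcal/mol, which is within the allowance of 1.0 kcal/mol; the cyanomethyl member has the lower barrier in the gas phase and in the conductor-like model of toluene alike: the order holds.

How often such an estimate holds was counted on some computed cases of the class; for further cases it may hold less often.

Outside that comparison, on the same geometries, the more reliable ωB97M-V/def2-TZVP gives gas-phase barriers of 14.4 kcal/mol for the cyanomethyl member and 15.4 kcal/mol for the methyl member.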